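`FC(F)[c:9]1nc[cH:5][n:4][n:3]1.O=[N+]([O-])c1cccc([C:8]#[CH:2])c1`

C9-C8 and C5-C2 have to form, and C9-N3 and N4-C5 have to break, in `FC(F)[c:9]1nc[cH:5][n:4][n:3]1.O=[N+]([O-])c1cccc([C:8]#[CH:2])c1>>O=[N+]([O-])c1cccc(-[c:8]2[c:9](C(F)F)nc[cH:5][cH:2]2)c1.[N:4]#[N:3]`. The ring of `FC(F)[c:9]1nc[cH:5][n:4][n:3]1` has six members, three of them nitrogen atoms. C9 carries the difluoromethyl group and is bonded to N3; C5 carries a hydrogen and is bonded to N4. N3 and N4 are bonded to each other. C9 and C5 are separated by two ring atoms on either side: N3 and N4 on one, the remaining nitrogen and a ring carbon on the other. In `[CH:2]#[C:8]c1cccc([N+](=O)[O-])c1` the triple bond joins C8 and C2: C2 carries a hydrogen, and C8 is attached to a benzene ring with a nitro group meta to the alkyne. The new ring in `O=[N+]([O-])c1cccc(-[c:8]2[cH:2][cH:5]cn[c:9]2C(F)F)c1` has six members, one of them nitrogen. In that molecule C9 is bonded to C8 and C5 to C2, and the difluoromethyl group and the nitrophenyl ring stand on neighbouring ring carbons. N3 and N4 leave as `N#N`. These structures leave three things open: where the transition state lies, how high it stands, and in what order the bonds change.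

The step drawn here, read from left to right, is a Diels-Alder reaction of a triazine or pyridazine with an alkyne in which dinitrogen leaves in the same kinetic step. From the saddle point the path followed at this level leads down to the aromatic ring and dinitrogen and passes the bicyclic adduct's geometry without stopping at a minimum. The path runs in two stages through a single transition state, with no minimum between them. For the energies that come now, unless something else is named, barriers are counted from the complex of the two partners and given in electronic energy, in the gas phase, at B3LYP-D3(BJ)/def2-SVP. For the bonds, the charges are IAO charges and the bond orders are of Wiberg's kind, in the IAO basis.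

Where does the transition state lie? The transition state is reached at 16% of the stretch of the path in which the bonds change. How far have the bonds come there? Early or late is judged here by the bond orders: on average the four forming and breaking bonds have come 20% of their way at the transition state (early under 40%, late over 60%), which makes it early; the place on the way, in per cent of the stretch, is a second measure. How high is this saddle point? It carries a barrier that comes to 27.1 kcal/mol above the complex of the two partners, in electronic energy at B3LYP-D3(BJ)/def2-SVP in the gas phase. Beside it the calculation places a barrier that comes to 30.6 kcal/mol above the complex of the two partners, in electronic energy at ωB97M-V/def2-TZVP//B3LYP-D3(BJ)/def2-SVP in the gas phase.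

Which of the two forming bonds, C9-C8 or C5-C2, has come further at the transition state? At the transition state, C9-C8 is less advanced than C5-C2. And how does C5-C2 stand there against C9-N3, one of the bonds that break? C5-C2 is further along than C9-N3 at the transition state. Do the bonds change together or one after the other? Along the path C5-C2 changes before C9-N3, and along the path C5-C2 changes before N4-C5. For the two ring bonds that break, along the path N4-C5 and C9-N3 change together.

The atoms to look at now are C5 and C2, with C9 and C8 beside them. 25% into the stretch of the path in which the bonds change, the electronic energy at B3LYP-D3(BJ)/def2-SVP in the gas phase stands at 22.5 kcal/mol above the complex of the two partners; C9-C8 is 2.35 Å long (bond order 0.37), C5-C2 is 1.75 Å long (0.73), C9-N3 is 1.39 Å long (1.17), N4-C5 is 1.44 Å long (1.07). Attention then goes to C9-N3 and N4-C5, the two ring bonds that break. 75% into that stretch the energy stands at -24.0 kcal/mol; C9-C8 is 1.48 Å long (bond order 1.09), C5-C2 is 1.46 Å long (1.15), C9-N3 is 1.80 Å long (0.53), N4-C5 is 1.82 Å long (0.53). The path goes on beyond the point at 75% of that stretch: the energy there is still 70.8 kcal/mol above the minimum at the product end of the path. The calculation gives a reaction energy that comes to -94.8 kcal/mol between the minima at the two ends of the path, in electronic energy at B3LYP-D3(BJ)/def2-SVP in the gas phase.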